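What could the forecaster see? It saw the structures, the bonds that change, the level and the medium, and every number of the calculation stayed hidden from it. The step as drawn is `O=[N+]([O-])c1ccc(/[CH:7]=[CH:9]/[O:6][CH2:4][CH:2]=[CH2:3])cc1>>O=[N+]([O-])c1ccc([C@H:7]([CH2:3][CH:2]=[CH2:4])[CH:9]=[O:6])cc1`. The step drawn here, read from left to right, is a Claisen-type [3,3]-sigmatropic rearrangement of an allyl vinyl or allyl aryl ether, sulfide or amine.

What does the drawing itself tell a careful reader? C7 carries the para-nitrophenyl ring and a double bond to C9. C9 is joined to O6, O6 to C4 and C4 to C2, and C2 has a double bond to C3. C7-C3 forms and O6-C4 breaks. C9-O6 rises to a double bond, and so does C4-C2. C7-C9 drops to a single bond, and so does C2-C3. How high the climb is, how long the two reacting bonds are at the top and where the top lies on the path: a drawing shows none of these, so a forecast must reach for them.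

The forecaster reasoned that the para-nitrophenyl group would lose its conjugation with the vinyl ether double bond as C7 pyramidalized, and that this loss would raise the barrier a little. The forecaster argued that the fragment of O6, C9 and C7 would become electron rich at the transition state, and that the aryl group should stabilise that negative character. The forecaster judged that the two effects would roughly cancel, so it expected a barrier close to that of a simple allyl vinyl ether. The forecaster expected O6-C4 to be stretched and C7-C3 to be still long at the transition state. The forecaster argued that the aryl group should delay pyramidalization at C7 and leave C7-C3 slightly longer. The forecaster concluded that the transition state would be central.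

Now each of these must be tested. Before any height can be quoted, the convention must be plain: unless something else is named, barriers are counted from the minimum at the reactant end of the path and given in free energy (low modes after Grimme, 1 atm), in the gas phase, at B3LYP-D3(BJ)/def2-TZVP//B3LYP-D3(BJ)/def2-SVP. Does a continuum medium shift the climb? The barrier, counted from the reactant at its lowest located minimum, moves by 0.6 kcal/mol on the way from the gas phase into the SMD (solvation model based on density) continuum model of acetonitrile, at B3LYP-D3(BJ)/def2-SVP, in electronic energy: the two values count as about the same. For the second medium, the barrier, counted from the reactant at its lowest located minimum, moves by 0.3 kcal/mol on the way from the gas phase into the SMD (solvation model based on density) continuum model of toluene, at B3LYP-D3(BJ)/def2-SVP, in electronic energy: the two values count as about the same. And how much hangs on the functional and the basis set? In the calculation, keeping the structures of the saddle point and of the minima on both sides as B3LYP-D3(BJ)/def2-SVP gave them, the barrier in free energy (low modes after Grimme, 1 atm) above the minimum at the reactant end of the path in the gas phase is 26.1 kcal/mol at B3LYP-D3(BJ)/def2-SVP, 24.5 kcal/mol at B3LYP-D3(BJ)/6-31G(d), 31.9 kcal/mol at M06-2X/6-31G(d), 27.7 kcal/mol at PBE0-D3(BJ)/def2-TZVP and 24.6 kcal/mol at B3LYP-D3(BJ)/def2-TZVP. The blind forecast of 27.0 kcal/mol for the barrier in free energy (low modes after Grimme, 1 atm) above the minimum at the reactant end of the path at B3LYP-D3(BJ)/def2-TZVP//B3LYP-D3(BJ)/def2-SVP in the gas phase proved 2.4 kcal/mol too high. The other end of the step comes with a reaction energy of -10.7 kcal/mol at B3LYP-D3(BJ)/def2-TZVP//B3LYP-D3(BJ)/def2-SVP in the gas phase, in free energy (low modes after Grimme, 1 atm), between the minima at the two ends of the path.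

Is the top of that climb a genuine saddle point? The optimised structure has a single imaginary frequency of 385i cm-1. What, then, are its two reacting bonds like? The computed path ends at a C7-C3 distance of 1.54 Å at the product end of the path and passes the saddle point at a C7-C3 distance of 2.39 Å at the transition state. The forecast of 2.30 Å for C7-C3 proved 0.09 Å too short, which counts as a hit. The path starts from an O6-C4 distance of 1.43 Å at the reactant end of the path and reaches an O6-C4 distance of 1.97 Å at the transition state. The forecast of 1.92 Å for O6-C4 proved 0.05 Å too short, which counts as a hit.

Lengths alone leave the position of the saddle point open, and a second measure is needed. The bond orders are of Wiberg's kind, in the IAO basis and the charges are IAO charges, at B3LYP-D3(BJ)/def2-SVP. The two reacting bonds stand at a bond order of 0.27 for C7-C3 at the transition state and a bond order of 0.39 for O6-C4. The two double bonds being built show a bond order of 1.45 for C9-O6 and a bond order of 1.40 for C4-C2. The two double bonds being given up show a bond order of 1.41 for C7-C9 and a bond order of 1.55 for C2-C3. Set against the two ends of the path, C7-C3 has made 28% of its change in bond order, and O6-C4 has made 58% of its change in bond order. Over the pair, the two forming and breaking bonds have made 43% of their change in bond order on average. On where the saddle point sits along the path: the blind forecast that the transition state would be central holds: the transition state is central.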